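Note to self: read the drawing before touching any energy. `C[C:9]#[N+:7][CH2-:6]` has a methyl group on C9, and C9 is triple-bonded to N7, which carries the formal positive charge. N7 also holds C6, a methylene end with the formal negative charge. The partner `Fc1ccc([C:8]#[CH:3])cc1` has a fluorophenyl ring on C8, while C3 at the other end of the triple bond carries a hydrogen. C6 and C9 are the two ends of the three-atom chain C6, N7, C9, and C8 and C3 are the two carbons of the triple bond, so each end of the chain can bond to either alkyne carbon.

That gives two pairings. On the substituted carbon at substituted carbon path, `C[C:9]#[N+:7][CH2-:6].Fc1ccc([C:8]#[CH:3])cc1>>C[C:9]1=[N:7][CH2:6][CH:3]=[C:8]1c1ccc(F)cc1`, the new bonds are C9-C8 and C6-C3, and the methyl and aryl groups end up on neighbouring ring atoms. On the substituted carbon at unsubstituted carbon path, `C[C:9]#[N+:7][CH2-:6].Fc1ccc([C:8]#[CH:3])cc1>>C[C:9]1=[N:7][CH2:6][C:8](c2ccc(F)cc2)=[CH:3]1`, the new bonds are C9-C3 and C6-C8, and C3 ends up between the methyl-bearing carbon and the aryl-bearing carbon. Each product is a five-membered ring: `CC1=NCC=C1c1ccc(F)cc1` and `CC1=NCC(c2ccc(F)cc2)=C1`.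

From the structures the forecaster expected C6 to be the nucleophilic end of the dipole and C9 the electrophilic end, which is probably mistaken: in a simple nitrile ylide the nucleophilic end is usually the nitrile carbon, here C9. The forecaster reasoned that C3 should be the electrophilic alkyne carbon, and that negative character on C8 could spread into the ring. The forecaster expected that C6 attacking C3 and C9 meeting C8 would pair each end with the alkyne carbon suited to it. It reasoned that the other pairing would be mismatched. The forecaster thought that methyl next to aryl would cost something on the first path, and that electronic matching would outweigh that cost. The forecaster expected that the substituted carbon at substituted carbon path would have the lower barrier.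

For the energies, unless something else is named, barriers are counted from the separated molecules and given in electronic energy, in the gas phase, at ωB97M-V/def2-TZVP//B3LYP-D3(BJ)/def2-SVP. The blind forecast that the substituted carbon at substituted carbon path would have the lower barrier does not hold: the barrier in electronic energy above the separated molecules at ωB97M-V/def2-TZVP//B3LYP-D3(BJ)/def2-SVP in the gas phase on the substituted carbon at unsubstituted carbon path, 8.1 kcal/mol, and that on the substituted carbon at substituted carbon path, 7.4 kcal/mol, are about the same.

Now the two transition states themselves. For what follows, bond orders are Wiberg bond orders in the IAO basis and charges are IAO charges, at B3LYP-D3(BJ)/def2-SVP. The transition state is early in both paths. How far have the new bonds come at each saddle point? C9-C8 has made 15% of its change in bond order at the transition state of the substituted carbon at substituted carbon path, and C6-C3 has made 21% of its change in bond order. Then the other pairing: C9-C3 has made 20% of its change in bond order at the transition state of the substituted carbon at unsubstituted carbon path, and C6-C8 has made 15% of its change in bond order.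

Back to the two barriers, set side by side: the barrier in electronic energy above the separated molecules at ωB97M-V/def2-TZVP//B3LYP-D3(BJ)/def2-SVP in the gas phase of the substituted carbon at substituted carbon path and that of the substituted carbon at unsubstituted carbon path lie 0.7 kcal/mol apart, which counts as about the same. On the verdict, the substituted carbon at substituted carbon path and the substituted carbon at unsubstituted carbon path lie too close to name a winner.

What do the two saddle points look like in charge? Starting from the carbon that holds the methyl group, the charge on C9 at the transition state of the substituted carbon at unsubstituted carbon path, 0.06 e, and that at the transition state of the substituted carbon at substituted carbon path, 0.07 e, are about the same. The methylene end carries a charge of -0.27 e on C6 at the transition state of the substituted carbon at substituted carbon path, set beside a charge of -0.25 e on C6 at the transition state of the substituted carbon at unsubstituted carbon path. On the alkyne partner, the pairing of C6 with C3 shows a charge of -0.24 e on C3 at the transition state of the substituted carbon at substituted carbon path and a charge of -0.06 e on C8. The pairing of C6 with C8 shows a charge of -0.23 e on C3 at the transition state of the substituted carbon at unsubstituted carbon path and a charge of -0.07 e on C8.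

Now the two ring products. Between them, the reaction energy in electronic energy between the separate, relaxed molecules of the two sides at ωB97M-V/def2-TZVP//B3LYP-D3(BJ)/def2-SVP in the gas phase on the substituted carbon at substituted carbon path, -95.9 kcal/mol, is higher than that on the substituted carbon at unsubstituted carbon path, -97.5 kcal/mol.

One last comparison of the barriers: the barrier in electronic energy above the separated molecules at B3LYP-D3(BJ)/def2-SVP in the gas phase on the substituted carbon at unsubstituted carbon path, 4.8 kcal/mol, and that on the substituted carbon at substituted carbon path, 4.5 kcal/mol, are about the same.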